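I make molecules for a living, so I read the drawing first: `N(S(=O)(=O)c1c([C@]([O-:7])(OC)[NH2+:3]CCC)scc1)Cc1ccc(cc1)C.[nH:1]1[c:9](=[O:6])cccc1>>c1csc([C@@]([OH:7])([NH:3]CCC)OC)c1S(=O)(NCc1ccc(C)cc1)=O.[n:1]1cccc[c:9]1[OH:6]`. N3 carries a formal plus charge, a propyl chain and two hydrogens, H3 among them. N3 is bonded to a tetrahedral carbon, and that carbon also holds O7 with a formal minus charge, a methoxy group and a thiophene ring. The ring has a sulfonamide on the neighbouring carbon. In the pyridone, N1 carries H1 and sits next to C9, which carries O6 as a carbonyl oxygen.

The step is a proton relay by way of 2-pyridone that turns a zwitterionic tetrahedral adduct into the neutral form.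

Two bonds form, O7-H1 and H3-O6, and two break, N3-H3 and N1-H1. The pyridone gives up H1 from N1 to O7 and takes on H3 at O6. On the product side the substrate has shed both formal charges, and the pyridone has become a hydroxypyridine.

How long are these four bonds at the transition state? Which of the two new bonds is the shorter there, and which of the two old ones is the longer?

Take the two new bonds to oxygen: H3-O6 at the saddle point, 1.49 Å, is longer than O7-H1, 1.15 Å. For comparison, the product has an O7-H1 length of 0.99 Å at the end of the path and H3-O6 at 1.01 Å at the end of the path. Now the two bonds that break: N1-H1 at the saddle, 1.35 Å, is longer than N3-H3, 1.10 Å. The reactant has N3-H3 at 1.04 Å at the path's start and N1-H1 at 1.05 Å at the path's reactant end.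

Bond orders put the same question another way. Bond orders are Wiberg values, by GFN2-xTB. On the new bonds the transition state shows a bond order of 0.51 for O7-H1 at the saddle and a bond order of 0.19 for H3-O6. On the old ones it shows a bond order of 0.70 for N3-H3 and a bond order of 0.35 for N1-H1. On the reactant side O6-C9 is drawn as a double bond, and in the product it falls to a single bond. The saddle point has a bond order of 1.39 for O6-C9 at the transition state.

That leaves the energy. How high does the barrier lie, and where does the step finish?

The scale is gas-phase electronic energy, from the starting minimum, where nothing else is named; at the start of the path the molecules lie together as a single complex. The neural network potential OrbMol v2 supplied both energies and geometries. This step has a barrier that comes to 4.4 kcal/mol. For the whole step the calculation yields a -1.4 kcal/mol reaction energy from the first minimum to the last, with the products still together as one complex. A single starting conformer stands behind the barrier. The potential aims to copy ωB97M-V with def2-TZVPD. One shift fitted to DFT on related steps lowered the energy of the saddle point by three tenths of a kcal/mol.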